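I start with the drawing: `Cl[C:1]1=[CH:6][CH:4]=[CH:7]CC1.CN(C)C(=O)[C:9]#[CH:8]>>CN(C)C(=O)[C:9]1=[CH:8][C@@H:7]2CC[C@@:1]1(Cl)[CH:6]=[CH:4]2`. Chlorine sits on C1. C1 is doubly bonded to C6, C4 is doubly bonded to C7, and a single bond joins C6 to C4. C6, C4 and C7 each carry one hydrogen. Two methylene groups link C7 back to C1, and that closes a six-membered ring. In the other molecule, C9 carries the dimethylamide group through its carbonyl carbon. C8, at the other end of the triple bond, carries a hydrogen.

Two bonds form: C1-C9 and C7-C8. C1-C6 drops to a single bond. C4-C7 drops to a single bond. C6-C4 rises to a double bond. C9-C8 goes from triple to double. The chlorine-bearing carbon therefore meets the amide-bearing carbon. At the saddle point, the reacting atoms form a ring of six atoms.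

As drawn, from left to right, this step is a Diels-Alder reaction with an alkyne as the dienophile.

Turning an acyl group about its bond to the alkyne carbon can give more than one saddle point, and this record holds one, so its barrier is not shown to be the lowest; a check of eight reactions of amide, aldehyde, trifluoromethyl ketone and diester alkynes (b3lyp-d3bj with def2-svp, up to five starts each) found two to four, the two lowest about the same in height on six, close on two.

How high is the barrier of this saddle point? Which number do I quote? How far does it move when I change the kind of energy, the method or the surroundings?

I fix my reference now: the setting, unless another is named: electronic energy, ωB97M-V/def2-TZVP//B3LYP-D3(BJ)/def2-SVP, the gas phase, with a barrier measured from the separated molecules. The calculation gives a barrier that comes to 17.6 kcal/mol above the separated molecules, in electronic energy at ωB97M-V/def2-TZVP//B3LYP-D3(BJ)/def2-SVP in the gas phase.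

I go through the kinds of energy in turn. With zero-point energy added, I have a barrier that comes to 18.7 kcal/mol above the separated molecules, in electronic energy with zero-point energy at ωB97M-V/def2-TZVP//B3LYP-D3(BJ)/def2-SVP in the gas phase. The enthalpy of activation is the difference in enthalpy between the saddle point and the separated molecules. For this step I write down a barrier that comes to 18.2 kcal/mol above the separated molecules, in enthalpy at ωB97M-V/def2-TZVP//B3LYP-D3(BJ)/def2-SVP in the gas phase. Free energy comes next, and I note a barrier that comes to 32.4 kcal/mol above the separated molecules, in free energy (harmonic, 1 atm) at ωB97M-V/def2-TZVP//B3LYP-D3(BJ)/def2-SVP in the gas phase. Treating the low modes differently, I get a barrier that comes to 33.0 kcal/mol above the separated molecules, in free energy (low modes after Grimme, 1 atm) at ωB97M-V/def2-TZVP//B3LYP-D3(BJ)/def2-SVP in the gas phase. Now I change the standard state and reach a barrier that comes to 30.5 kcal/mol above the separated molecules, in free energy (harmonic, 1 M) at ωB97M-V/def2-TZVP//B3LYP-D3(BJ)/def2-SVP in the gas phase. Both changes at once leave me with a barrier that comes to 31.1 kcal/mol above the separated molecules, in free energy (low modes after Grimme, 1 M) at ωB97M-V/def2-TZVP//B3LYP-D3(BJ)/def2-SVP in the gas phase.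

Now I hold the geometries and swap the method. Keeping the structures of the saddle point and of the minima on both sides as B3LYP-D3(BJ)/def2-SVP gave them, the barrier in electronic energy above the separated molecules in the gas phase is 9.2 kcal/mol at B3LYP-D3(BJ)/def2-SVP, 15.1 kcal/mol at M06-2X/6-311+G(d,p), 14.0 kcal/mol at M06-2X/6-31G(d), 19.5 kcal/mol at ωB97X-D/def2-TZVP and 17.6 kcal/mol at ωB97M-V/def2-TZVP.

Last I bring in the continuum models. I take one solvent first: the barrier, counted from the separated molecules, rises by 2.0 kcal/mol on the way from the gas phase into the SMD (solvation model based on density) continuum model of acetonitrile, at B3LYP-D3(BJ)/def2-SVP, in electronic energy. I turn to the other solvent: the barrier, counted from the separated molecules, rises by 1.8 kcal/mol on the way from the gas phase into the SMD (solvation model based on density) continuum model of toluene, at B3LYP-D3(BJ)/def2-SVP, in electronic energy.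

Where does the step lead?

The step shows a reaction energy that comes to -44.2 kcal/mol between the minima at the two ends of the path, in electronic energy at ωB97M-V/def2-TZVP//B3LYP-D3(BJ)/def2-SVP in the gas phase.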